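`C/[N:2]=[N+:5](\C)[N-:8]C(=O)CC#N.N#CC[C:3]#[CH:4]`

Ring of atoms to hold in view: at the saddle point the reacting atoms form a ring of five, with N2, N5 and N8 from one molecule and C3 and C4 from the other, in `C/[N:2]=[N+:5](\C)[N-:8]C(=O)CC#N.N#CC[C:3]#[CH:4]>>C[N:2]1[N:5](C)[N:8](C(=O)CC#N)[CH:4]=[C:3]1CC#N`.

Left-hand molecule, atom by atom. It holds a chain of three nitrogens, N2, N5 and N8. N2 carries a methyl group and is double-bonded to N5. N5 carries the second methyl group and the formal positive charge. N8 carries the formal negative charge and a cyanoacetyl group: the carbonyl carbon sits directly on N8, then comes a methylene, then the cyano group.

Right-hand molecule: a terminal alkyne, with C3 triple-bonded to C4. C4 carries one hydrogen. C3 carries a cyanomethyl group, a methylene with a cyano group on it. So each molecule has a cyano group on a methylene, and in the left-hand one that methylene is attached to the carbonyl carbon.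

As drawn, from left to right, this step is a 1,3-dipolar cycloaddition of an azimine to an alkyne.

Now the account of the bonds, read off the drawing. Two bonds form, N2-C3 and N8-C4. The orientation as drawn: N2, the methyl-bearing end of the chain, goes to the alkyne carbon with the cyanomethyl group, and N8, the acyl-bearing end, goes to the alkyne carbon with the hydrogen. N2-N5 drops to a single bond. C3-C4 drops to a double bond.

The product is `C[N:2]1[C:3](CC#N)=[CH:4][N:8](C(=O)CC#N)[N:5]1C`, a closed ring of five atoms, three nitrogens in a row and two carbons. Each of the three ring nitrogens carries one group: a methyl group on N2, a methyl group on N5, the cyanoacetyl group on N8. The ring carbons keep what they had, C3 its cyanomethyl group and C4 its hydrogen, and they are joined by the double bond. The formal charges on N5 and N8 are gone from the drawing. No atom leaves: the product holds every atom of both molecules.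

A bond's progress is the share made of its change in Wiberg bond order from end to end of the path; the energies, electronic, in the gas phase, at B3LYP-D3(BJ)/def2-SVP, count from the complex of the two partners. This step's barrier is 17.3 kcal/mol and its reaction energy -47.5 kcal/mol. The saddle point in numbers: N2-C3 2.17 Å (bond order 0.34) and N8-C4 2.09 Å (bond order 0.34). The 158 steps of its class, computed alike, have a median of 30% for how far the two forming bonds have come at the saddle point, and eight of ten lie between 28% and 32%; here it is 32% on the mean: this step lies at the upper edge of that span, within a point of its end. Cut in two at their median reaction energy, -51.5 kcal/mol, these steps stand so: the more downhill half has its saddle points at a median of 29%, the other half at 30%: within a point of each other: in this class the two halves do not part; this step is of the less downhill half. Three classes, computed alike and ordered by their median reaction energies, each with that median and, behind it, the median of how far the bonds have come at its saddle points: this step's class, 158 steps: -51.5 kcal/mol, 30%; a 1,3-dipolar cycloaddition of a sulfine (a thiocarbonyl oxide) to an alkene, 299 steps: -30.6 kcal/mol, 37%; a loss of dihydrogen from a cyclohexa-1,4-diene to an arene, 45 steps: -3.4 kcal/mol, 47%. On a next step of this step's class allow for 2 points to either side of the class's median: eight of ten or more of its steps lie within that. At the more reliable ωB97M-V/def2-TZVP the median reaction energy for the 1,3-dipolar cycloaddition of a sulfine to an alkene would be about -27 kcal/mol in place of -30.6 kcal/mol.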